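`COC(=O)c1ccc([C:9]2=[CH:5][O:6][C:2]2(C)C)cc1>>COC(=O)c1ccc([C:9]([CH:5]=[O:6])=[C:2](C)C)cc1`

`CCC(=O)[C:9]1=[CH:5][O:6][C:2]1(C)C>>CCC(=O)[C:9]([CH:5]=[O:6])=[C:2](C)C`

The two reactions drawn here belong to one class: read from left to right, each is a four-electron ring opening of a 2H-oxete.

One change separates the two structures: the group on C9. The 4-(methoxycarbonyl)phenyl member carries a benzene ring there, bonded to C9 through one ring carbon, with a methyl ester on the ring carbon opposite. The propanoyl member carries a ketone there, its carbonyl carbon bonded to C9 and to an ethyl group.

Each reactant is a four-membered ring made of one oxygen and three carbons. Going round it: C2 is bonded to O6, O6 to C5, C5 to C9 by a double bond, and C9 back to C2. C2 carries two methyl groups and C5 one hydrogen.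

Both reactions change the same bonds. O6-C2 breaks, and that opens the ring; no new pair of atoms becomes bonded. O6-C5 rises to a double bond, C9-C2 rises to a double bond, and C5-C9 drops to a single bond. The varied group stands directly on a reacting atom: C9 is an end of both C9-C2 and C5-C9.

Each product is an open chain. C5 is now an aldehyde carbon with O6 as its oxygen, bonded to C9, and C9 is double-bonded to C2 with its two methyl groups. The ester and the ketone of the varied groups stay intact on the way to these products.

Both media are asked on one set of geometries, optimised in the gas phase; two barriers that lie 1.0 kcal/mol or less apart count as too close to call; the zero of both barriers is the reactant at its lowest located minimum; electronic energy and the level B3LYP-D3(BJ)/def2-SVP hold for every barrier here. In the gas phase, the 4-(methoxycarbonyl)phenyl member has a barrier of 24.0 kcal/mol and the propanoyl member one of 19.7 kcal/mol, a gap of 4.3 kcal/mol with the propanoyl member as the lower. In a conductor-like polarizable continuum model of toluene the barrier is 22.8 kcal/mol for the 4-(methoxycarbonyl)phenyl member and 18.7 kcal/mol for the propanoyl member; the gap is 4.1 kcal/mol, and the lower barrier is the propanoyl member's. With the change of medium the 4-(methoxycarbonyl)phenyl member's barrier moves by -1.2 kcal/mol and the propanoyl member's by -1.0 kcal/mol; taken as the propanoyl member's barrier less the 4-(methoxycarbonyl)phenyl member's, the gap is -4.3 kcal/mol in the gas phase and -4.1 kcal/mol in the conductor-like model of toluene, a move of 0.2 kcal/mol. Taking the counted pairs of the class together, 368 pairs of 264 reactions, a barrier's move has a median size of 1.0 kcal/mol, a gap's move one of 0.2 kcal/mol, and eight of ten gaps move by no more than 0.5 kcal/mol; 296 of the pairs have a gap that is called in the gas phase: in the conductor-like model of toluene the order is kept in 289 of these, turned round in none and too close to call in 7; this pair is among those counted. For a further pair of this class, take the gap in the gas phase as the estimate of the gap in the conductor-like model of toluene, usually to within 0.5 kcal/mol; a single barrier is another matter: its median move, 1.0 kcal/mol, is at least twice the gap's, 0.2 kcal/mol; what is counted is how the change of medium carries through a pair, not the error of the continuum model. With 0.2 kcal/mol, the move of this pair's gap lies within the 0.5 kcal/mol that eight of ten keep; the order of the two holds, with the propanoyl member the lower in the gas phase as in the conductor-like model of toluene.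

How often such an estimate holds was counted on some computed cases of the class; for further cases it may hold less often.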